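Student: How high is the barrier of this step, and from where is it counted?

Tutor: Start with the drawing, `C[S@:9](=[O:1])[S:3][CH2:2]Cc1ccccc1>>C[S:9][OH:1].c1ccc(C[CH:2]=[S:3])cc1`, before any energy. S9 carries a methyl group and the oxygen O1, and it is joined to S3. S3 is bonded to C2, and C2 carries H2 and a benzyl group, with a methylene between the ring and C2. Reading across the arrow, H2-O1 forms, H2-C2 breaks and S3-S9 breaks. C2-S3 rises to a double bond, and S9-O1 drops to a single bond. As drawn, from left to right, this step is a syn elimination of a thiosulfinate over five centres, giving a thiocarbonyl compound and a sulfenic acid. The five centres are O1, S9, S3, C2 and H2.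

What would one guess from these structures alone? The forecaster reasoned that the sulfinyl oxygen was a good internal base. It argued that the sulfur-sulfur bond was weak and polarized, which should make the barrier lower than in the carbon-sulfur cleavage of a sulfoxide elimination. The benzyl group should offer little stabilization, since the methylene keeps it out of conjugation with the forming double bond. The forecaster judged that a carbon-hydrogen bond had to be largely broken at the transition state, so the saddle point should still be costly to reach. For the end of the step, the forecaster reasoned that the carbon-sulfur pi bond of the product was weak and that the oxygen-hydrogen bond of the sulfenic acid was only moderately strong. The products should therefore lie uphill of the reactant in electronic energy.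

Now the calculation can speak. Energies are given in electronic energy at ωB97M-V/def2-TZVP//B3LYP-D3(BJ)/def2-SVP in the gas phase, unless something else is named, and a barrier is counted from the reactant at its lowest located minimum. The saddle point has a barrier in electronic energy above the reactant at its lowest located minimum at ωB97M-V/def2-TZVP//B3LYP-D3(BJ)/def2-SVP in the gas phase that comes to 29.6 kcal/mol. The blind forecast of 27.0 kcal/mol for the barrier in electronic energy above the reactant at its lowest located minimum at ωB97M-V/def2-TZVP//B3LYP-D3(BJ)/def2-SVP in the gas phase was 2.6 kcal/mol too low.

Any count needs a starting point, and the path offers one of its own in the minimum at its reactant end. From there the calculation reports a barrier in electronic energy above the minimum at the reactant end of the path at ωB97M-V/def2-TZVP//B3LYP-D3(BJ)/def2-SVP in the gas phase that comes to 29.6 kcal/mol.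

Next, keep the geometries as they are and change only the method and the basis set. The barrier in electronic energy above the reactant at its lowest located minimum in the gas phase, always with the saddle point and the minima on both sides as optimised at B3LYP-D3(BJ)/def2-SVP, comes to 17.9 kcal/mol at B3LYP-D3(BJ)/def2-SVP, 19.9 kcal/mol at B3LYP/6-31G(d), 22.8 kcal/mol at M06-2X/6-31G(d), 28.0 kcal/mol at M06-2X/def2-TZVP and 29.6 kcal/mol at ωB97M-V/def2-TZVP. Each figure can also be read as a shift from the level on which the geometries were optimised. Set against B3LYP-D3(BJ)/def2-SVP, B3LYP/6-31G(d)//B3LYP-D3(BJ)/def2-SVP raises the barrier, counted from the reactant at its lowest located minimum, by 2.0 kcal/mol, both in electronic energy in the gas phase. Next, set against B3LYP-D3(BJ)/def2-SVP, M06-2X/6-31G(d)//B3LYP-D3(BJ)/def2-SVP raises the barrier, counted from the reactant at its lowest located minimum, by 4.9 kcal/mol, both in electronic energy in the gas phase. Finally, set against B3LYP-D3(BJ)/def2-SVP, M06-2X/def2-TZVP//B3LYP-D3(BJ)/def2-SVP raises the barrier, counted from the reactant at its lowest located minimum, by 10.1 kcal/mol, both in electronic energy in the gas phase.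

That leaves the place where the step leads. The path ends with a 19.3 kcal/mol reaction energy in electronic energy between the minima at the two ends of the path at ωB97M-V/def2-TZVP//B3LYP-D3(BJ)/def2-SVP in the gas phase. The calculation also holds a 9.6 kcal/mol reaction energy in electronic energy between the minima at the two ends of the path at B3LYP-D3(BJ)/def2-SVP in the gas phase. The step has a 22.8 kcal/mol reaction energy in electronic energy between the separate, relaxed molecules of the two sides at ωB97M-V/def2-TZVP//B3LYP-D3(BJ)/def2-SVP in the gas phase. The blind forecast of 10.0 kcal/mol for the reaction energy in electronic energy between the separate, relaxed molecules of the two sides at ωB97M-V/def2-TZVP//B3LYP-D3(BJ)/def2-SVP in the gas phase was 12.8 kcal/mol too low.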